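What happens to this N-vinyl nitrile imine, and how high is the barrier it has to pass?

Start with the groups on the reacting atoms, as drawn here: `C[C:4]#[N+:9][N-:1][C:5](c1ccccc1Cl)=[CH2:2]>>C[C:4]1=[N:9][N:1]=[C:5](c2ccccc2Cl)[CH2:2]1`. The reacting atoms form an open chain of five, running C4, N9, N1, C5, C2. At one end of the chain, C4 carries a methyl group and is triply bonded to N9. N9 bears the formal positive charge and is singly bonded to N1, which bears the formal negative charge. N1 is joined to C5, and C5 carries an ortho-chlorophenyl group: a benzene ring with its chlorine on the carbon next to the point of attachment. At the other end of the chain stands C2, a methylene end with two hydrogens, double-bonded to C5. C4 bears no hydrogen at all.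

As drawn, from left to right, this step is a 1,5-electrocyclisation of an N-vinyl nitrile imine.

Now read across the arrow. C4-C2 forms, a new carbon-carbon bond between the two ends of the chain. C5-C2 drops to a single bond. N1-C5 rises to a double bond. C4-N9 drops from a triple bond to a double bond. N1-N9 is drawn as a single bond on both sides. The chlorophenyl ring and the methyl group take no part in these changes.

What is new in `C[C:4]1=[N:9][N:1]=[C:5](c2ccccc2Cl)[CH2:2]1` is a five-membered ring of three carbons and two nitrogens, and neither nitrogen carries a formal charge any more. Inside that ring, C2 is a methylene bonded to both C4 and C5, with its two hydrogens in place, while C4 still bears the methyl group and C5 still bears the chlorophenyl group.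

B3LYP-D3(BJ)/def2-SVP, gas phase, for energies, geometries and harmonic frequencies alike; in this class one molecule passes through the saddle point, and both barriers count from the reactant at its lowest located minimum.

The energy that vibrations keep at absolute zero, the zero-point energy, differs between starting point and saddle point: that difference is added.

The barrier goes from 16.2 kcal/mol in electronic energy to 15.5 kcal/mol with zero-point energy: by -0.7 kcal/mol.

99 reactions counted for the class: a median correction of -0.7 kcal/mol, four in five between -0.8 kcal/mol and -0.5 kcal/mol.

Among these reactions a correction of -0.7 kcal/mol brought the electronic barrier to the one with zero-point energy, within a margin of 0.2 kcal/mol, in at least four cases in five.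

Here: 15.5 kcal/mol with the median correction, 15.5 kcal/mol by the calculation: 0.0 kcal/mol apart, inside the margin.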